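`C[C:7]([CH3:3])=[C:1](C)[C:6](c1cccc(C(F)(F)F)c1)=[O:2]`

The carbonyl carbon C6 carries O2 and an aryl ring with a trifluoromethyl group at its meta position. Next to C6 stands C1, which bears a methyl group and is double-bonded to C7. C7 holds two methyl groups, and one of them is C3, the carbon that bears H3. The reaction as drawn is `C[C:7]([CH3:3])=[C:1](C)[C:6](c1cccc(C(F)(F)F)c1)=[O:2]>>C[C:7](=[CH2:3])/[C:1](C)=[C:6](/c1cccc(C(F)(F)F)c1)[OH:2]`. As drawn, from left to right, this step is a [1,5] sigmatropic shift of hydrogen from a methyl group, cis to the carbonyl group, to the oxygen of an enone or enal, giving a dienol. H3-C3 breaks and H3-O2 forms. In the drawn product, C3-C7 and C1-C6 each rise to a double bond, while C7-C1 and C6-O2 each drop to a single bond.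

The forecaster reasoned that the hydrogen must cross between two atoms held apart by a rigid conjugated chain. It reasoned, mistakenly, that the bond to be broken on the methyl group would be strong and unactivated, when that C-H bond is in fact allylic and so activated. The forecaster judged that oxygen would accept the hydrogen readily, and it expected a barrier somewhat below that of a purely hydrocarbon shift. For the end of the step, the forecaster reasoned that an enol would lie above its ketone because a carbon-oxygen double bond would be stronger than a carbon-carbon double bond. It reasoned that conjugation with the aryl ring and the new terminal alkene would trim this penalty, but it expected the conjugation between ketone and alkene to be lost. The forecaster expected an uphill step.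

Unless something else is named, barriers are counted from the reactant at its lowest located minimum and given in electronic energy, in the gas phase, at ωB97M-V/def2-TZVP//B3LYP-D3(BJ)/def2-SVP. The calculation gives a barrier of 32.3 kcal/mol at ωB97M-V/def2-TZVP//B3LYP-D3(BJ)/def2-SVP in the gas phase, in electronic energy, above the reactant at its lowest located minimum. The blind forecast of 40.0 kcal/mol for the barrier in electronic energy above the reactant at its lowest located minimum at ωB97M-V/def2-TZVP//B3LYP-D3(BJ)/def2-SVP in the gas phase was 7.7 kcal/mol too high. The minimum at the reactant end of the path is a starting point of its own, with a barrier of 32.3 kcal/mol at ωB97M-V/def2-TZVP//B3LYP-D3(BJ)/def2-SVP in the gas phase, in electronic energy, above the minimum at the reactant end of the path.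

The next variable is the level of theory: keeping the structures of the saddle point and of the minima on both sides as B3LYP-D3(BJ)/def2-SVP gave them, the barrier in electronic energy above the reactant at its lowest located minimum in the gas phase is 28.1 kcal/mol at B3LYP-D3(BJ)/def2-SVP, 32.1 kcal/mol at M06-2X/6-311+G(d,p), 31.7 kcal/mol at M06-2X/def2-TZVP and 32.3 kcal/mol at ωB97M-V/def2-TZVP. Two of the other levels can also be set against the level of the geometry. With B3LYP-D3(BJ)/def2-SVP as the reference, M06-2X/6-311+G(d,p)//B3LYP-D3(BJ)/def2-SVP gives a barrier, counted from the reactant at its lowest located minimum, that is 4.0 kcal/mol higher, in electronic energy in the gas phase. With B3LYP-D3(BJ)/def2-SVP as the reference, M06-2X/def2-TZVP//B3LYP-D3(BJ)/def2-SVP gives a barrier, counted from the reactant at its lowest located minimum, that is 3.6 kcal/mol higher, in electronic energy in the gas phase.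

Continuum media come last. The barrier, counted from the reactant at its lowest located minimum, moves by 1.0 kcal/mol on the way from the gas phase into a conductor-like polarizable continuum model of acetonitrile, at B3LYP-D3(BJ)/def2-SVP, in electronic energy: the two values count as about the same, and the barrier, counted from the reactant at its lowest located minimum, moves by 0.9 kcal/mol on the way from the gas phase into the SMD (solvation model based on density) continuum model of acetonitrile, at B3LYP-D3(BJ)/def2-SVP, in electronic energy: the two values count as about the same. The barrier, counted from the reactant at its lowest located minimum, moves by 0.5 kcal/mol on the way from the gas phase into a conductor-like polarizable continuum model of toluene, at B3LYP-D3(BJ)/def2-SVP, in electronic energy: the two values count as about the same, and the barrier, counted from the reactant at its lowest located minimum, moves by 0.6 kcal/mol on the way from the gas phase into the SMD (solvation model based on density) continuum model of toluene, at B3LYP-D3(BJ)/def2-SVP, in electronic energy: the two values count as about the same.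

The step leads to the dienol. It has a reaction energy of 10.7 kcal/mol at ωB97M-V/def2-TZVP//B3LYP-D3(BJ)/def2-SVP in the gas phase, in electronic energy, between the minima at the two ends of the path. It also has a reaction energy of 11.1 kcal/mol at B3LYP-D3(BJ)/def2-SVP in the gas phase, in electronic energy, between the minima at the two ends of the path. It has a reaction energy of 10.7 kcal/mol at ωB97M-V/def2-TZVP//B3LYP-D3(BJ)/def2-SVP in the gas phase, in electronic energy, between the reactant and the product, each at its lowest located minimum. The blind forecast of 10.0 kcal/mol for the reaction energy in electronic energy between the reactant and the product, each at its lowest located minimum at ωB97M-V/def2-TZVP//B3LYP-D3(BJ)/def2-SVP in the gas phase was 0.7 kcal/mol too low, which counts as a hit.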